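`COC(OC)/[CH:2]=[CH:9]/[CH2:1][S:6][C:5]#[N:7]`

Take the ring of six atoms that the reacting atoms form at the saddle point: C2, C9, C1, S6, C5 and N7. How are these atoms joined at the two ends of the step? Read the reaction as drawn: `COC(OC)/[CH:2]=[CH:9]/[CH2:1][S:6][C:5]#[N:7]>>COC(OC)[C@H:2]([CH:9]=[CH2:1])[N:7]=[C:5]=[S:6]`.

On the left, C1 carries the sulfur S6, and S6 carries the cyano group. C2 and C9 share the double bond, and C2 also bears the carbon with the two methoxy groups. On the right, the nitrogen N7 is bonded to C2, and N7, C5 and S6 form a chain with two double bonds.

What has to change? N7-C2 forms and S6-C1 breaks. C9-C2 drops to a single bond and C1-C9 rises to a double bond. C5-S6 rises to a double bond, while N7-C5, triple on the left, is double on the right.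

The step drawn here, read from left to right, is a [3,3]-sigmatropic rearrangement of an allylic cyanate or thiocyanate to an isocyanate or isothiocyanate.

Where do the structures come from? The saddle point and the minima on both sides were optimised at B3LYP-D3(BJ)/def2-SVP in the gas phase, and B3LYP/6-31G(d) and PBE0-D3(BJ)/def2-SVP enter as single points on those geometries. Two questions are open for you. What does each single point do to the barrier? And how high is the barrier at each level?

You need one convention before any energy: barriers are counted from the reactant at its lowest located minimum; unless something else is named they are given in electronic energy, in the gas phase, at B3LYP-D3(BJ)/def2-SVP.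

Take the shifts before the barriers, beginning with the single point named first. From B3LYP-D3(BJ)/def2-SVP to B3LYP/6-31G(d)//B3LYP-D3(BJ)/def2-SVP the barrier, counted from the reactant at its lowest located minimum, rises by 1.8 kcal/mol; both barriers are in electronic energy in the gas phase. What about the other single point? From B3LYP-D3(BJ)/def2-SVP to PBE0-D3(BJ)/def2-SVP//B3LYP-D3(BJ)/def2-SVP the barrier, counted from the reactant at its lowest located minimum, rises by 3.3 kcal/mol; both barriers are in electronic energy in the gas phase.

Now for the barriers themselves. Your starting line for this saddle point is a barrier of 17.8 kcal/mol at B3LYP-D3(BJ)/def2-SVP in the gas phase, in electronic energy, above the reactant at its lowest located minimum. The single point named first gives a barrier of 19.6 kcal/mol at B3LYP/6-31G(d)//B3LYP-D3(BJ)/def2-SVP in the gas phase, in electronic energy, above the reactant at its lowest located minimum. The other single point gives a barrier of 21.1 kcal/mol at PBE0-D3(BJ)/def2-SVP//B3LYP-D3(BJ)/def2-SVP in the gas phase, in electronic energy, above the reactant at its lowest located minimum.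

And the two ends of the step, the open chain with its thiocyanate end and the isothiocyanate? The geometry's own level gives a reaction energy of -11.5 kcal/mol at B3LYP-D3(BJ)/def2-SVP in the gas phase, in electronic energy, between the reactant and the product, each at its lowest located minimum. The single point named first gives a reaction energy of -7.8 kcal/mol at B3LYP/6-31G(d)//B3LYP-D3(BJ)/def2-SVP in the gas phase, in electronic energy, between the reactant and the product, each at its lowest located minimum. The other single point gives a reaction energy of -12.3 kcal/mol at PBE0-D3(BJ)/def2-SVP//B3LYP-D3(BJ)/def2-SVP in the gas phase, in electronic energy, between the reactant and the product, each at its lowest located minimum. Outside that comparison, ωB97M-V/def2-TZVP, which benchmarks usually find more accurate, gives this step a barrier of 26.7 kcal/mol and a reaction energy of -3.8 kcal/mol on the same geometries.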